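`C/[CH:8]=[CH:6]\[CH:1]=[CH2:2].CN(C)C(=O)[CH:4]=[CH2:9]`

Six atoms carry every change in this step, and at the saddle point they form a ring: C2, C1, C6 and C8 of the diene `C=C/C=C\C`, and C4 and C9 of its partner `C=CC(=O)N(C)C`. With labels the reaction is `C/[CH:8]=[CH:6]\[CH:1]=[CH2:2].CN(C)C(=O)[CH:4]=[CH2:9]>>CN(C)C(=O)[C@@H:4]1[C@@H:8](C)[CH:6]=[CH:1][CH2:2][CH2:9]1`.

What has to happen to the bonds? C2-C9 forms and C8-C4 forms. C2-C1, C6-C8 and C9-C4 each drop to a single bond. C1-C6 rises to a double bond. The product `C[C@H:8]1[CH:6]=[CH:1][CH2:2][CH2:9][C@@H:4]1C(=O)N(C)C` holds the methyl group on C8 and the dimethylamide group on C4, on neighbouring ring carbons. The transition state that was located is the endo one, with the diene s-cis.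

How high does this saddle point lie above the two molecules? An energy needs its convention: barriers are counted from the separated molecules; unless something else is named they are given in electronic energy, in the gas phase, at B3LYP-D3(BJ)/def2-SVP. At the level of the geometries, the optimised structures yield a barrier in electronic energy above the separated molecules at B3LYP-D3(BJ)/def2-SVP in the gas phase that comes to 15.3 kcal/mol. The product side comes with a reaction energy of -45.9 kcal/mol in electronic energy between the separate, relaxed molecules of the two sides at B3LYP-D3(BJ)/def2-SVP in the gas phase.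

What does the same functional say with the other basis set? A single point there has a barrier in electronic energy above the separated molecules at B3LYP-D3(BJ)/def2-TZVP//B3LYP-D3(BJ)/def2-SVP in the gas phase that comes to 19.4 kcal/mol. As a shift, going from B3LYP-D3(BJ)/def2-SVP to B3LYP-D3(BJ)/def2-TZVP//B3LYP-D3(BJ)/def2-SVP, in electronic energy in the gas phase, raises the barrier, counted from the separated molecules, by 4.1 kcal/mol. For the whole step this level has a reaction energy of -38.5 kcal/mol in electronic energy between the separate, relaxed molecules of the two sides at B3LYP-D3(BJ)/def2-TZVP//B3LYP-D3(BJ)/def2-SVP in the gas phase.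

What comes out with the next name in the series? Here the calculation finds a barrier in electronic energy above the separated molecules at PBE0-D3(BJ)/def2-TZVP//B3LYP-D3(BJ)/def2-SVP in the gas phase that comes to 16.8 kcal/mol. Against the starting level, going from B3LYP-D3(BJ)/def2-SVP to PBE0-D3(BJ)/def2-TZVP//B3LYP-D3(BJ)/def2-SVP, in electronic energy in the gas phase, raises the barrier, counted from the separated molecules, by 1.5 kcal/mol.

And the third single point on this basis set? It returns a barrier in electronic energy above the separated molecules at M06-2X/def2-TZVP//B3LYP-D3(BJ)/def2-SVP in the gas phase that comes to 21.5 kcal/mol. Set beside the geometry's own level, going from B3LYP-D3(BJ)/def2-SVP to M06-2X/def2-TZVP//B3LYP-D3(BJ)/def2-SVP, in electronic energy in the gas phase, raises the barrier, counted from the separated molecules, by 6.2 kcal/mol.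

Two range-separated names remain. Which number does each attach to this saddle point? One of them leads to a barrier in electronic energy above the separated molecules at ωB97M-V/def2-TZVP//B3LYP-D3(BJ)/def2-SVP in the gas phase that comes to 22.3 kcal/mol, and going from B3LYP-D3(BJ)/def2-SVP to ωB97M-V/def2-TZVP//B3LYP-D3(BJ)/def2-SVP, in electronic energy in the gas phase, raises the barrier, counted from the separated molecules, by 7.0 kcal/mol. For the other, going from B3LYP-D3(BJ)/def2-SVP to ωB97X-D/def2-SVP//B3LYP-D3(BJ)/def2-SVP, in electronic energy in the gas phase, raises the barrier, counted from the separated molecules, by 4.2 kcal/mol. Outside that comparison, ωB97M-V/def2-TZVP, which benchmarks usually find more accurate, gives this step a reaction energy of -47.7 kcal/mol on the same geometries.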